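In `[cH:1]1[cH:7][n:10][n:11][cH:2][n:4]1.FC(F)(F)C(F)(F)[CH:6]=[CH2:3]>>FC(F)(F)C(F)(F)[C@@H:6]1[C@H:7]2[CH:1]=[N:4][C@H:2]([N:11]=[N:10]2)[CH2:3]1`, the bonds to make are C7-C6 and C2-C3. As drawn, from left to right, this step is a Diels-Alder reaction of an azine with an alkene.

The azine on the left is a triazine: a six-membered ring running C1, C7, N10, N11, C2, N4, with three carbons and three nitrogens. N10 and N11 are neighbours, and N4 stands apart between C1 and C2. Each of the three ring carbons carries one hydrogen. The alkene on the right has two carbons at its double bond. C3 is a methylene end with two hydrogens, and C6 carries one hydrogen and a pentafluoroethyl group, a chain of two carbons with five fluorines on it.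

C7 is the ring carbon that takes C6, and it sits between C1 and N10. C2 takes C3, and it sits between N11 and N4. Nothing leaves in this step, and the two molecules become one. No whole bond breaks as drawn. C6-C3 drops to a single bond. In the ring, C7-N10, N11-C2, C1-C7 and C2-N4 each drop to a single bond, while N10-N11 and C1-N4 each rise to a double bond.

The product is a bicyclic molecule with C7 and C2 as its bridgeheads. Three bridges of two atoms each join them: C1 with N4, N10 with N11, and C6 with C3. The drawing gives C6, C7 and C2 a fixed configuration.

Both levels are run on one set of geometries, from B3LYP-D3(BJ)/def2-SVP; a reaction energy is the difference between the separate, relaxed molecules of the two sides; all energies are electronic energies in the gas phase. This step's reaction energy reads -8.3 kcal/mol at B3LYP/def2-SVP and -16.8 kcal/mol at B3LYP-D3(BJ)/def2-SVP; that is a shift of -8.5 kcal/mol. Within the class, over 586 counted steps, the shift has a median of -10.4 kcal/mol, eight of ten from -12.3 kcal/mol to -8.6 kcal/mol; this step is among those counted and lies over that span. On a further step of the class, the class's rule gives its reaction energy at B3LYP-D3(BJ)/def2-SVP as the one at B3LYP/def2-SVP less 10.4 kcal/mol; the margin is 1.9 kcal/mol, that span's farthest reach from its median; the margin tells how well the one level can stand in for the other in this class, not how accurate either is. Worked on this step, -8.3 kcal/mol less 10.4 kcal/mol makes -18.7 kcal/mol; at B3LYP-D3(BJ)/def2-SVP the calculation gives -16.8 kcal/mol; the difference, 1.9 kcal/mol, is inside the margin; a step beyond the span's end nearer the median can still lie inside the margin, which is the span's longer side.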